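What can be read off the drawings without any number? The oxime `[CH2:2]=[N:3][OH:4]` has a hydroxyl group on N3, and N3 is doubly bonded to an unsubstituted methylene carbon, C2. The isocyanate `[NH:9]=[C:7]=O` has its carbon C7 held between an oxygen and the nitrogen N9, which bears one hydrogen. The product `NC(=O)CN=O` is an amide whose carbonyl carbon is joined to a methylene group that carries a nitroso group.

Which bonds have to change? C2-C7 forms. N9-H4 forms. O4-H4 breaks. In the drawings C7-N9 drops to a single bond, C2-N3 drops to a single bond, and N3-O4 rises to a double bond. The atoms H4, O4, N3, C2, C7 and N9 make up a ring of six at the transition state.

What would one expect from that alone? The forecaster reasoned that C2 is only a weak nucleophile and that the nitroso product is a poor sink. It thought that the electrophilic C7 and the basic N9 would keep the barrier from being prohibitive. The forecaster expected the carbon-carbon bond to build up first, so that N9 would gain negative charge and then take the hydrogen, a path in two stages through one transition state. Within the hydrogen transfer it held that O4-H4 would have to loosen before N9-H4 becomes a real bond. The transition state should then sit centrally, with the carbon-carbon bond advanced and the hydrogen transfer incomplete in the forecaster's view.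

What has to be fixed so that the numbers can be read? For the energies, unless something else is named, an energy here is an electronic energy at B3LYP-D3(BJ)/def2-SVP in the gas phase, and a barrier is counted from the complex of the two partners. For the bonds, the bond orders are of Wiberg's kind, in the IAO basis and the charges are IAO charges.

Where do the three bonds stand on the reactant side of the path, and what does that position cost? The calculation gives that at 25% of the stretch of the path in which the bonds change the electronic energy at B3LYP-D3(BJ)/def2-SVP in the gas phase is 15.2 kcal/mol above the complex of the two partners, with C2-C7 at 2.40 Å (bond order 0.07), N9-H4 at 1.69 Å (0.12), O4-H4 at 0.99 Å (0.74).

The next thing to look at is the hydrogen H4 between its two neighbours, and the distance from the methylene carbon to C7, on the product side. There the calculation gives that at 75% of that stretch the energy is 18.9 kcal/mol, with C2-C7 at 1.92 Å (bond order 0.62), N9-H4 at 1.05 Å (0.74), O4-H4 at 1.55 Å (0.15).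

Where between these two points is the top? According to the calculation, the transition state lies at 57% of the stretch of the path in which the bonds change. On its position: the blind forecast that the transition state would be central holds: judged by how far the bond changes have come, the transition state is central.

How high is it? The calculation gives a barrier of 29.6 kcal/mol in electronic energy above the complex of the two partners at B3LYP-D3(BJ)/def2-SVP in the gas phase. On the same geometry it gives a barrier of 35.7 kcal/mol in electronic energy above the complex of the two partners at ωB97M-V/def2-TZVP//B3LYP-D3(BJ)/def2-SVP in the gas phase. On the height: the blind forecast of 30.0 kcal/mol for the barrier in electronic energy above the complex of the two partners at B3LYP-D3(BJ)/def2-SVP in the gas phase came out 0.4 kcal/mol too high, which counts as a hit.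

How far along the path does each of the three bonds reach its midpoint? By the calculation, N9-H4 is half changed at 56% of the stretch of the path in which the bonds change, O4-H4 is half changed at 57% of that stretch, and C2-C7 is half changed at 64% of that stretch. The forecast that the carbon-carbon bond would build up first does not hold: C2-C7 reaches its midpoint last. For the hydrogen at the top of the path, at the transition state, N9-H4 and O4-H4 are about equally far along. On the sequence within the hydrogen transfer: the blind forecast that O4-H4 would change before N9-H4 along the path stays open: the calculation does not settle it. On the shape of the path: the forecast that the path would run in two stages does not hold: along the path the bonds change in one stage.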